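`N/[C:5](O)=[CH:3]\C[CH:4]=O`

Four atoms carry the whole change in this step, and at the saddle point they form a ring of four atoms: C3, C4, C5 and H4. The reactant `N/[C:5](O)=[CH:3]\C[CH:4]=O` is an open chain. C5 bears the amino and hydroxyl groups and is drawn with a double bond to C3; a methylene group links C3 to the aldehyde carbon C4, which holds H4. In the product `N[C@@H:5](O)[C@H:3]1C[C:4]1=O` the hydrogen has changed its carbon. C4-H4 breaks and C5-H4 forms, while C4-C3 closes as a new bond. C5-C3 drops to a single bond. C3, the methylene carbon and C4 then make up a three-membered carbocycle as drawn, and C4 keeps its carbonyl oxygen.

The structures of this case come from one level only, B3LYP-D3(BJ)/def2-SVP, in the gas phase. What stands open is a matter of numbers. How high is the barrier for a hydrogen shift joined to a ring closure of this kind? How far does that number differ when other levels are applied to the same set of structures? What does the dispersion term contribute to it?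

A convention is needed for what comes next: energies are given in electronic energy at B3LYP-D3(BJ)/def2-SVP in the gas phase, unless something else is named, and a barrier is counted from the minimum at the reactant end of the path.

The dispersion term is taken up as the opening item, and at B3LYP-D3(BJ)/def2-SVP, in electronic energy, the D3(BJ) dispersion term moves the barrier, counted from the minimum at the reactant end of the path, by 0.3 kcal/mol, which counts as about the same. Two levels with another basis set remain. For one of them, set against B3LYP-D3(BJ)/def2-SVP, M06-2X/def2-TZVP//B3LYP-D3(BJ)/def2-SVP raises the barrier, counted from the minimum at the reactant end of the path, by 1.4 kcal/mol, both in electronic energy in the gas phase. For the other, set against B3LYP-D3(BJ)/def2-SVP, ωB97M-V/def2-TZVP//B3LYP-D3(BJ)/def2-SVP raises the barrier, counted from the minimum at the reactant end of the path, by 2.0 kcal/mol, both in electronic energy in the gas phase.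

What has been shown so far is a set of differences for this one saddle point. The absolute values belong beside them, level by level: keeping the structures of the saddle point and of the minima on both sides as B3LYP-D3(BJ)/def2-SVP gave them, the barrier in electronic energy above the minimum at the reactant end of the path in the gas phase is 67.8 kcal/mol at B3LYP-D3(BJ)/def2-SVP, 68.0 kcal/mol at B3LYP/def2-SVP, 69.1 kcal/mol at M06-2X/def2-TZVP and 69.7 kcal/mol at ωB97M-V/def2-TZVP.

The other end of the path is a separate question. How does the cyclopropanone product stand in energy against the open chain? At the geometry's own level the calculation yields a reaction energy in electronic energy between the minima at the two ends of the path at B3LYP-D3(BJ)/def2-SVP in the gas phase that comes to 28.4 kcal/mol. Leaving the dispersion term aside, one finds a reaction energy in electronic energy between the minima at the two ends of the path at B3LYP/def2-SVP//B3LYP-D3(BJ)/def2-SVP in the gas phase that comes to 28.3 kcal/mol. The next level in the series returns a reaction energy in electronic energy between the minima at the two ends of the path at M06-2X/def2-TZVP//B3LYP-D3(BJ)/def2-SVP in the gas phase that comes to 25.2 kcal/mol. The series closes with a reaction energy in electronic energy between the minima at the two ends of the path at ωB97M-V/def2-TZVP//B3LYP-D3(BJ)/def2-SVP in the gas phase that comes to 25.7 kcal/mol.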